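`F/[CH:1]=[CH:2]/[CH:8]=[CH:5]/COC/[CH:4]=[CH:3]/F`

I start with what sits on the reacting atoms. C1 carries a fluorine. C3 carries a fluorine too. C5 and C4 each carry a hydrogen and a tether, and that tether is one chain: two methylene groups around an ether oxygen. Here is the reaction as drawn: `F/[CH:1]=[CH:2]/[CH:8]=[CH:5]/COC/[CH:4]=[CH:3]/F>>F[C@@H:1]1[CH:2]=[CH:8][C@@H:5]2COC[C@H:4]2[C@@H:3]1F`.

As drawn, from left to right, this step is an intramolecular Diels-Alder reaction.

I read off the changes. Two bonds form: C1-C3 and C5-C4. C2-C8 rises to a double bond. C1-C2, C8-C5 and C3-C4 each drop to a single bond. The drawn product has a six-membered ring fused to a five-membered ring, and the oxygen sits in the five-membered ring.

Now I take up what a forecaster made of these structures. The forecaster reasoned that the fluorines would activate neither partner strongly. The tether should hold the partners near each other and should temper the barrier somewhat. The forecaster argued that the tether would press C5 toward C4. The forecaster thought the fluorinated ends C1 and C3 would repel each other. So C5-C4 should form ahead of C1-C3. Both bonds should still grow in one event, with no intermediate, and the path should run in one stage. The forecaster assumed a reaction that would release only a moderate amount of energy. The forecaster concluded that the transition state would be central.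

I follow the path now. Unless the sentence names something else, read every energy as electronic energy at B3LYP-D3(BJ)/def2-SVP in the gas phase and every barrier as measured from the minimum at the reactant end of the path. By bond order is meant the Wiberg bond order in the IAO basis, by charge the IAO charge.

I fix my eyes on the two pairs of carbons, C1-C3 and C5-C4.

The point at 25% of the stretch of the path in which the bonds change has an electronic energy at B3LYP-D3(BJ)/def2-SVP in the gas phase of 19.9 kcal/mol above the minimum at the reactant end of the path, with 2.48 Å for C1-C3 (bond order 0.14), 2.35 Å for C5-C4 (0.16).

Where does the transition state lie? The transition state comes at 43% of the stretch of the path in which the bonds change. The blind forecast that the transition state would be central does not hold: early or late is judged here by the bond orders: on average the two forming bonds have come 34% of their way at the transition state (early under 40%, late over 60%), which makes it early; the place on the way, in per cent of the stretch, is a second measure. The ring fusion at that saddle point is trans.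

How high is the climb? The calculation gives a barrier that comes to 26.5 kcal/mol in electronic energy above the minimum at the reactant end of the path at ωB97M-V/def2-TZVP//B3LYP-D3(BJ)/def2-SVP in the gas phase. Beside it stands a barrier that comes to 22.9 kcal/mol in electronic energy above the minimum at the reactant end of the path at B3LYP-D3(BJ)/def2-SVP in the gas phase. The blind forecast of 27.0 kcal/mol for the barrier in electronic energy above the minimum at the reactant end of the path at B3LYP-D3(BJ)/def2-SVP in the gas phase proved 4.1 kcal/mol too high.

Do C5-C4 and C1-C3 change together or one after the other? The blind forecast that C5-C4 would change before C1-C3 along the path does not hold: along the path C5-C4 and C1-C3 change together. C5-C4 and C1-C3 are about equally far along at the transition state. I check each bond's midpoint next. C5-C4 has made half of its change by 53% of the stretch of the path in which the bonds change, and C1-C3 has made half of its change by 54% of that stretch.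

How many stages are there? The blind forecast that the path would run in one stage holds: the path runs in one stage.

I cross to the other side of the saddle point and look at C1-C3 and C5-C4 once more.

The point at 99% of the stretch of the path in which the bonds change has an electronic energy at B3LYP-D3(BJ)/def2-SVP in the gas phase of 19.4 kcal/mol below the minimum at the reactant end of the path, with 1.71 Å for C1-C3 (bond order 0.89), 1.64 Å for C5-C4 (0.92). From the point at 99% of that stretch the energy has 11.2 kcal/mol yet to fall to the minimum at the product end of the path. The whole step has a reaction energy that comes to -30.6 kcal/mol in electronic energy between the minima at the two ends of the path at B3LYP-D3(BJ)/def2-SVP in the gas phase.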